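How close must the two reacting carbons come at the transition state of this step, and what does reaching that structure cost? The reaction as drawn is `c1([c:8]c(F)ccc1C)N(C[CH:3]=[CH2:4])C(c1nc(C)c(C)nc1C(=O)NC(C)(C)C)=O>>Fc1[c:8]2[C@@H:3]([CH2:4])CN(C(c3c(C(=O)NC(C)(C)C)nc(c(C)n3)C)=O)c2c(cc1)C`. The drawing shows a five-membered ring closure by an aryl radical on an allyl group. In the reactant, C8 is the ring carbon that carries the open valence. It stands between the carbon bearing fluorine and the carbon bearing nitrogen. That nitrogen holds the allyl group, whose inner alkene carbon is C3 and whose terminal carbon is C4, and also a carbonyl group tied to a pyrazine ring with two methyl groups and a tert-butyl amide. Across the drawn arrow, one bond forms: C3-C8 closes. C4-C3 drops to a single bond. In the product, C4 carries the open valence as a methylene end. The product holds a new five-membered ring, fused to the benzene ring.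

Two questions open here. How long is the forming bond at the saddle point? How much has the double bond between C3 and C4 stretched there? In the calculation, the transition state shows a C3-C8 length of 2.32 Å in the transition structure, and the product shows a C3-C8 distance of 1.52 Å at the path's product end. For the alkene bond, the three structures give C4-C3 measuring 1.32 Å at the start of the path, C4-C3 at 1.34 Å at the saddle and C4-C3 at 1.48 Å at the product end of the path.

What, then, is the cost of reaching that transition state? Here, gas-phase electronic energy is meant, counted from the path's first minimum. The neural network potential OrbMol v2 gave the geometries and energies. This step has a barrier of 4.4 kcal/mol. And where does the step finish? Its balance is a reaction energy of -32.6 kcal/mol, between the minima at either end. The barrier belongs to a single starting conformer. The potential was built to copy ωB97M-V with def2-TZVPD.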